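What was the forecaster's first thought on seeing `C[C@@H:7](C#N)[NH:2][CH3:6]` next to `C[C:7](=C=[N-])[NH:2][CH2+:6]` and `[H][H]`? The forecaster thought that two strong bonds from carbon to hydrogen would be traded for one bond between two hydrogens. It reasoned that the remaining fragment would carry opposite charges with no medium around it to help. The forecaster concluded that the step should cost a great deal of energy. It reasoned further that pulling hydrogen off two saturated carbons through a small ring should cost more than the reaction energy alone, and that the barrier should therefore stand above it.

What did this mean for the look of the transition state? The forecaster argued that so costly a step should have a transition state that resembles the product, and it expected a late one. The new bond between the hydrogens should then be largely made, and it was expected to be only somewhat longer than in the finished hydrogen molecule. The bond from the methyl carbon to its departing hydrogen should be strongly stretched.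

Before any number, look at the drawing yourself. H6 sits on the methyl carbon C6, and H7 sits on C7, the carbon that also bears the cyano group and a methyl group. N2 lies between C6 and C7. C6-H6 breaks, C7-H7 breaks, and H6-H7 forms. The reacting atoms C6, H6, H7, C7 and N2 make up a ring of five atoms at the transition state.

The saddle point and the energies at ωB97X-D3/def2-TZVP are those of the data set of Grambow, Pattanaik and Green: electronic energies in the gas phase, each side as the set optimised it, the molecules of a side together as one complex. The set checked that the motion of the imaginary mode fits the bonds that change and reports no path followed down from the saddle point. Bond orders (Wiberg, IAO basis) and IAO charges are ours, at B3LYP-D3(BJ)/def2-SVP on the set's geometries, as is any energy named at that level.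

Take the new bond to begin with. How long is it? The optimised saddle point has H6-H7 at 0.90 Å at the transition state, to be set beside H6-H7 at 0.75 Å in the products' complex. On that distance, the blind forecast of 0.95 Å for H6-H7 at the transition state came out 0.05 Å too long, which counts as a hit.

Now the bond at the methyl carbon. You find C6-H6 at 1.10 Å in the reactant and C6-H6 at 1.69 Å at the transition state. The forecast of 1.55 Å for C6-H6 came out 0.14 Å too short, which counts as a hit.

And its partner on the other carbon? C6-H6 at the transition state, 1.69 Å, and C7-H7, 1.67 Å, are about the same.

How far has each bond come, counted in bond order? For the two breaking bonds, C6-H6 has made 66% of its change in bond order at the transition state, and C7-H7 has made 67% of its change in bond order. For the forming one, H6-H7 has made 62% of its change in bond order. The nitrogen joins in as well: the calculation finds a C6-N2 bond order of 1.32. As to where the saddle point stands between the two sides, the blind forecast that the transition state would be late holds: the transition state is late.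

That leaves the energies. How much does the step cost? The computed structures give a 54.1 kcal/mol reaction energy. For the way back you have a reverse barrier above the products' complex that comes to 18.7 kcal/mol. In the forward direction there is a barrier of 72.8 kcal/mol above the reactant. Here the blind forecast of 100.0 kcal/mol for the barrier came out 27.2 kcal/mol too high.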